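Which groups sit at the reacting atoms of `COC(=O)CC[C:1]#[CH:7].C[S:3][OH:6]>>COC(=O)CC/[CH:1]=[CH:7]/[S@@:3](C)=[O:6]`? The alkyne `[CH:7]#[C:1]CCC(=O)OC` has two carbons in its triple bond. C7 is the terminal one and bears a hydrogen. C1 is the internal one and bears a chain of two methylene carbons that ends in the ester group. In the sulfenic acid `C[S:3][OH:6]`, S3 bears a methyl group and O6, and O6 bears H6.

What kind of step joins these two molecules? The step drawn here, read from left to right, is a syn addition of a sulfenic acid to an alkyne over five centres, giving the vinyl sulfoxide.

Which bonds change between the named atoms? The O6-H6 bond breaks. The C1-H6 bond forms at the carbon that bears the chain, and the C7-S3 bond forms at the terminal carbon.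

What is new in the product `COC(=O)CC/[CH:1]=[CH:7]/[S@@:3](C)=[O:6]`? C1-C7 is now drawn as a double bond, with the chain and the former H6 on C1, and S3 and a hydrogen on C7. The chain and S3 stand trans across that double bond as drawn. S3 now bears the methyl group, C7 and O6, and it is drawn with a defined configuration. O6 is drawn double-bonded to sulfur and carries no hydrogen.

The geometries come from B3LYP-D3(BJ)/def2-SVP; the barriers, electronic energies in the gas phase, count from the separated molecules. Between B3LYP/def2-SVP and B3LYP-D3(BJ)/def2-SVP this step's barrier moves by -8.6 kcal/mol: from 15.4 kcal/mol to 6.8 kcal/mol. In its class the 338 steps computed alike have a median move of -6.4 kcal/mol; between -9.1 kcal/mol and -5.1 kcal/mol fall eight of ten moves: this step lies inside that span. The class's median added to the barrier at B3LYP/def2-SVP estimates the barrier at B3LYP-D3(BJ)/def2-SVP for a next step computed alike, 2.7 kcal/mol being the allowance: the sum lay that near in eight of ten or more of the steps counted. Two distances for this step: 8.6 kcal/mol between its barriers at B3LYP/def2-SVP and at B3LYP-D3(BJ)/def2-SVP as they stand, 2.2 kcal/mol once the median is added (9.0 kcal/mol): the latter is within the allowance. This step belongs to the 338 steps counted. On the same geometries the more reliable ωB97M-V/def2-TZVP gives this step a barrier of 14.7 kcal/mol.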